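`C/[N+:9]([CH2-:8])=[CH:1]/C.CC(=O)O[CH:4]=[CH2:3]>>CC(=O)O[C@H:4]1[C@H:1](C)[N:9](C)[CH2:8][CH2:3]1`

`C/[N+:9]([CH2-:8])=[CH:1]/C.C[Se][CH:4]=[CH2:3]>>C[Se][C@@H:4]1[C@@H:1](C)[N:9](C)[CH2:8][CH2:3]1`

The pair shown is made of two reactions of a single class: from left to right as drawn, a 1,3-dipolar cycloaddition of an azomethine ylide to an alkene each time. The acetoxy member and the methylseleno member share one azomethine ylide on the left-hand side: N9 carries a positive formal charge and is joined to C8, a methylene carbon with a negative formal charge, and by a double bond to C1, which bears a methyl group. Beside it stands a substituted alkene with the double bond C4-C3, where C3 is the unsubstituted methylene end. Each right-hand side is a single molecule, a saturated five-membered ring of C4, C1, N9, C8 and C3 with no formal charges. That ring has two bonds that the left-hand side lacks: C1-C4 forms, and C8-C3 forms. Gone are two double bonds: C1-N9 drops to a single bond, and so does C4-C3. The one changed group is the substituent on C4. In the acetoxy member it is the acetoxy group, bound to C4 through an oxygen atom; in the methylseleno member it is the methylseleno group, bound to C4 through selenium. On each side the group stands directly on C4, an atom whose bonds change: on the left-hand side an alkene carbon, on the right-hand side a ring carbon.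

Neither the level nor the medium changes: each number is a reaction energy at B3LYP-D3(BJ)/def2-SVP in the gas phase; a reaction energy is, for both members, the difference between the separate, relaxed molecules of the two sides, left-hand side subtracted from right-hand side; which member has the lower, that is the more negative, reaction energy is said only for differences above 1.0 kcal/mol; the four numbers rest on the structures optimised at B3LYP-D3(BJ)/def2-SVP, on which the harmonic frequencies are computed at the same level; in the free energies the temperature is 298.15 K and each molecule is an ideal gas at 1 atm; both reactions join two molecules into one; the entropy lost with the free motion of two molecules enters only the free energy, with a plus sign. For the reaction energy in electronic energy the calculation returns -66.4 kcal/mol for the acetoxy member and -66.7 kcal/mol for the methylseleno member; with a difference of 0.3 kcal/mol no lower member is named. In free energy, -46.3 kcal/mol is computed as the reaction energy of the acetoxy member, -47.5 kcal/mol as that of the methylseleno member; the difference comes to 1.2 kcal/mol, and the lower value belongs to the methylseleno member. The difference, the methylseleno member's reaction energy less the acetoxy member's, is itself a reaction energy: that of a formal exchange, the methylseleno member's reaction run forwards and the acetoxy member's run backwards. The acetoxy member's reaction energy shifts by +20.1 kcal/mol between electronic energy and free energy; the methylseleno member's shifts by +19.2 kcal/mol; with its sign, the difference is -0.3 kcal/mol before and -1.2 kcal/mol after the change, 0.9 kcal/mol apart. For this class the count runs over 381 pairs, which draw on 354 reactions: a pair's difference changes by a median of 0.5 kcal/mol, against 18.6 kcal/mol for a reaction energy alone, both as sizes; in eight pairs out of ten the change is 1.0 kcal/mol or less; a lower member is named in electronic energy in 298 pairs; in free energy that member stays lower in 278, gives way in none, and the call is too close in 20; this pair was itself counted. In the case of one more pair from this class, take the difference as it stands in electronic energy and use that value in free energy: eight pairs out of ten stay within 1.0 kcal/mol; the ranking is kept in 278 of 298 ranked pairs; one reaction energy alone shifts by 18.6 kcal/mol in the median, at least double the 0.5 kcal/mol of a difference; the 1.0 kcal/mol reflects how the differences scatter, not how accurate the harmonic treatment is. This pair's own difference changes by 0.9 kcal/mol between the two settings, within the rule's 1.0 kcal/mol; no ranking can be given in electronic energy; in free energy the methylseleno member is the lower.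

How often such an estimate holds was counted on some computed cases of the class; for further cases it may hold less often.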